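Start with what sits around the reacting atoms in `OC[C@@H:9]1[O:4]CC[CH2:8]1`. C9 is a ring carbon of a five-membered ring holding one oxygen. It carries four different neighbours: the ring oxygen O4, the hydroxymethyl group, the hydrogen H9 and the ring methylene carbon C8. In the product `OC[C-:9]=[O+:4]CC[CH3:8]` the ring is gone. C9-C8 breaks, which opens the ring. C9-H9 breaks as well, and C8-H9 forms, so C8 ends up as the methyl end of a propyl chain hanging on O4. C9 keeps only O4 and the hydroxymethyl group, and the drawing gives it a negative formal charge next to a positive one on O4, with C9-O4 now written so that it rises to a double bond. The three atoms C9, C8 and H9 make up a ring of three atoms at the transition state.

What would one expect from the drawings alone? The forecaster read the step as a carbene insertion run backwards and thought that the oxygen on C9 should be the only real help, with the hydroxymethyl group a spectator and the ring offering next to nothing. It reasoned that cutting a carbon-carbon single bond to leave a divalent carbon should cost something near the strength of that bond, eased by the new bond to hydrogen and by the oxygen. It expected the product to lie high above the reactant, so the transition state should look like the product. It also reasoned that in the reverse insertion the hydrogen moves first and the carbons close afterwards, so that going forward the carbon-carbon cleavage should come first, the hydrogen shift should trail, and the path should fall into two phases.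

Now walk the path. Two conventions are needed: what follows is electronic energy at B3LYP-D3(BJ)/def2-SVP in the gas phase wherever nothing else is named, with each barrier counted from the minimum at the reactant end of the path, and by bond order is meant the Wiberg bond order in the IAO basis, by charge the IAO charge. A good place to stop on the way up is where H9 still sits on C9 and the question is how much the ring bond has given: at 23% of the stretch of the path in which the bonds change the energy is 67.0 kcal/mol, with C8-H9 at 1.84 Å (bond order 0.06), C9-H9 at 1.11 Å (0.87), C9-C8 at 2.16 Å (0.73). The next thing to ask is where the top of the hill lies and what it costs. This level of theory gives a barrier of 82.8 kcal/mol. On the height, the forecast of 78.0 kcal/mol for the barrier came out 4.8 kcal/mol too low. On the place of the summit, the blind forecast that the transition state would be late does not hold: the saddle point is central.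

Beyond the top, look at where H9 has settled and at the gap between the two carbons near the product end: at 97% of the stretch of the path in which the bonds change the energy is 70.9 kcal/mol, with C8-H9 at 1.11 Å (bond order 0.90), C9-H9 at 1.99 Å (0.06), C9-C8 at 2.70 Å (0.05). That leaves the question of how the three bonds share the journey. On the sequence, the blind forecast that C9-C8 would change before C8-H9 along the path has the numbers leaning in its favour: they put C9-C8 ahead, though not by enough on every measure for a firm call. On the shape of the path, the forecast that the path would run in two stages does not hold: along the path the bonds change in one stage.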